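How high is the barrier of the step `CS(=O)(=O)[N:9]=[N+:1]=[N-:8].CC(=O)N[C:2](C)=[CH2:7]>>CC(=O)N[C@:2]1(C)[N:9](S(C)(=O)=O)[N:1]=[N:8][CH2:7]1`, and how far does that number differ from one level of theory to another?

Two bonds have to be made: N9-C2 and N8-C7. No bond breaks as drawn. C2-C7 drops to a single bond, and N9-N1 drops to a single bond. N9 carries the methylsulfonyl group, C2 carries the methyl group and the amide nitrogen, and C7 is the methylene end of the alkene. The product `CC(=O)N[C@@:2]1(C)[CH2:7][N:8]=[N:1][N:9]1S(C)(=O)=O` holds a five-membered ring of C2, N9, N1, N8 and C7. As drawn, from left to right, this step is a 1,3-dipolar cycloaddition of an azide to an alkene.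

The saddle point and the minima on both sides were optimised at B3LYP-D3(BJ)/def2-SVP, and every other level here is a single point on those geometries. Two questions are open. What does each change of level do to the barrier? What barrier then stands at each level?

The level is B3LYP-D3(BJ)/def2-SVP in the gas phase, the energies are given in electronic energy and a barrier is counted from the complex of the two partners, unless something else is named. Begin with the dispersion term: at B3LYP-D3(BJ)/def2-SVP, in electronic energy, the D3(BJ) dispersion term lowers the barrier, counted from the complex of the two partners, by 2.5 kcal/mol. Now take the basis set. Going from B3LYP-D3(BJ)/def2-SVP to B3LYP-D3(BJ)/6-31G(d)//B3LYP-D3(BJ)/def2-SVP, in electronic energy in the gas phase, lowers the barrier, counted from the complex of the two partners, by 2.7 kcal/mol. The other basis set comes next, and going from B3LYP-D3(BJ)/def2-SVP to B3LYP-D3(BJ)/def2-TZVP//B3LYP-D3(BJ)/def2-SVP, in electronic energy in the gas phase, raises the barrier, counted from the complex of the two partners, by 2.3 kcal/mol. A second functional enters here: going from B3LYP-D3(BJ)/def2-SVP to ωB97X-D/def2-SVP//B3LYP-D3(BJ)/def2-SVP, in electronic energy in the gas phase, raises the barrier, counted from the complex of the two partners, by 3.5 kcal/mol. The series closes with that second functional on the other basis set: going from B3LYP-D3(BJ)/def2-SVP to ωB97X-D/def2-TZVP//B3LYP-D3(BJ)/def2-SVP, in electronic energy in the gas phase, raises the barrier, counted from the complex of the two partners, by 6.2 kcal/mol.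

For the barriers themselves, the levels stand in the same order behind the geometry's own level. With the saddle point and the minima on both sides kept as optimised at B3LYP-D3(BJ)/def2-SVP, the barrier in electronic energy above the complex of the two partners in the gas phase comes to 19.8 kcal/mol at B3LYP-D3(BJ)/def2-SVP, 22.3 kcal/mol at B3LYP/def2-SVP, 17.1 kcal/mol at B3LYP-D3(BJ)/6-31G(d), 22.1 kcal/mol at B3LYP-D3(BJ)/def2-TZVP, 23.3 kcal/mol at ωB97X-D/def2-SVP and 26.0 kcal/mol at ωB97X-D/def2-TZVP.

How far apart do the two ends of the path lie at each of these levels? The step starts from a -10.9 kcal/mol reaction energy in electronic energy between the minima at the two ends of the path at B3LYP-D3(BJ)/def2-SVP in the gas phase. Next comes a -7.3 kcal/mol reaction energy in electronic energy between the minima at the two ends of the path at B3LYP/def2-SVP//B3LYP-D3(BJ)/def2-SVP in the gas phase. The ring closure then carries a -13.4 kcal/mol reaction energy in electronic energy between the minima at the two ends of the path at B3LYP-D3(BJ)/6-31G(d)//B3LYP-D3(BJ)/def2-SVP in the gas phase. A further single point gives a -5.6 kcal/mol reaction energy in electronic energy between the minima at the two ends of the path at B3LYP-D3(BJ)/def2-TZVP//B3LYP-D3(BJ)/def2-SVP in the gas phase. The second functional brings a -18.7 kcal/mol reaction energy in electronic energy between the minima at the two ends of the path at ωB97X-D/def2-SVP//B3LYP-D3(BJ)/def2-SVP in the gas phase. The series ends with a -13.1 kcal/mol reaction energy in electronic energy between the minima at the two ends of the path at ωB97X-D/def2-TZVP//B3LYP-D3(BJ)/def2-SVP in the gas phase.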